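What sits on the reacting atoms? Read it off the drawing: `CS(=O)(=O)[N:7]=[N+:3]=[N-:2].Brc1ccc(C[C:1]#[CH:4])cc1>>CS(=O)(=O)[n:7]1[n:3][n:2][c:1](Cc2ccc(Br)cc2)[cH:4]1`. The step drawn here, read from left to right, is a 1,3-dipolar cycloaddition of an azide to an alkyne.

Start with the azide, a chain of three nitrogens, and you will see the labels run N7, N3, N2 along it. N7 is the end bonded to sulfur, and that sulfur carries a methyl group and two oxygens, each joined by a double bond. N3, in the middle of the chain, has a formal positive charge. N2, at the open end, has a formal negative charge and bears no substituent.

Now the alkyne. Its triple bond joins C1 and C4. What is on each carbon? C4 is the terminal carbon and bears one hydrogen. C1 bears a methylene group, and that methylene links it to a benzene ring with a bromine para to the link.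

Which new bonds must you draw to reach the product? N7-C4 forms, and N2-C1 forms. What do you get? The product has a five-membered ring of three nitrogens and two carbons, with no formal charge on any atom. Walk round it and you pass N7, N3, N2, C1, C4 and return to N7. N3-N2, drawn double in the azide, and C1-C4, drawn triple in the alkyne, are ring bonds in the product.

One level serves throughout, B3LYP-D3(BJ)/def2-SVP, and the energies are electronic; barriers are heights above the separated molecules; the structures are the gas-phase ones throughout, and a solvent model is laid on them in single-point calculations. This step's barrier is 14.4 kcal/mol in the gas phase and 17.0 kcal/mol in a conductor-like polarizable continuum model of acetonitrile, and the shift is +2.6 kcal/mol. With 486 steps of this class counted, the median of the shifts is +2.0 kcal/mol, and +1.0 kcal/mol to +3.1 kcal/mol is the span of eight in ten; this step is one of the counted; it lies within that span. With a further step of the class in view, its barrier in the gas phase plus 2.0 kcal/mol stands for the one in the conductor-like model of acetonitrile, in most cases within 1.1 kcal/mol (so far does the span reach from its median); that margin is on the change of medium alone; with 1.1 kcal/mol of margin on 2.0 kcal/mol, eight cases of ten share the sign of the shift, while its size runs from +1.0 kcal/mol to +3.1 kcal/mol. With this step's own numbers the rule reads 14.4 kcal/mol plus 2.0 kcal/mol, or 16.4 kcal/mol, beside 17.0 kcal/mol computed in the conductor-like model of acetonitrile; the gap, 0.6 kcal/mol, lies inside the margin; the barrier in the gas phase, left as it is, lies 2.6 kcal/mol from the value computed in the conductor-like model of acetonitrile.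

How often such an estimate holds was counted on some computed cases of the class; for further cases it may hold less often.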